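On the drawing, the reacting atoms sit in an open chain of imine groups joined through one oxygen: `[H]/N=[CH:1]\[O:9][C:2](/C=N/[H])=[N:7]/[H]>>[H]/N=[CH:1]\[NH:7][C:2](/C=N/[H])=[O:9]`. What changes in this step is this: a carbon-nitrogen bond forms, a carbon-oxygen bond breaks, a carbon-oxygen single bond becomes a double bond and a carbon-nitrogen double bond becomes a single bond; the class of this step holds steps that start from one molecule, taken from two public data sets and computed anew, that share one pattern of such changes with it. For the class it counts which bonds change and which of them share an atom, nothing else in the molecule; no member has more than 9 non-hydrogen atoms.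

Take C1 in the reactant: this carbon bears one hydrogen, a double bond to a terminal imine nitrogen that has its own hydrogen, and a single bond to O9. O9 is the bridge between C1 and C2 and bears nothing else. C2 has three neighbours: O9, the imine nitrogen N7 with its hydrogen, and a carbon that bears one hydrogen and ends in another imine group. The reactant has three carbon-nitrogen double bonds and no carbonyl group.

The unit made of C1 and its imine nitrogen changes partner. C1-N7 forms and C1-O9 breaks. C2-O9 rises to a double bond and C2-N7 drops to a single bond. At the saddle point, C1, O9, C2 and N7 form a ring of four atoms. New in the product is an amide link: O9 is now the carbonyl oxygen on C2, bonded to no other atom, and N7 bears C1, C2 and one hydrogen.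

Geometries from B3LYP-D3(BJ)/def2-SVP; on them electronic energies in the gas phase, barriers from the minimum at the reactant end of the path. 35.3 kcal/mol at B3LYP-D3(BJ)/def2-SVP, 36.2 kcal/mol at ωB97M-V/def2-TZVP: this step's barrier moves by +0.9 kcal/mol between the two. Over 50 steps of the class, computed alike, that change has a median of +1.5 kcal/mol; its middle eight tenths run from +0.1 kcal/mol to +4.7 kcal/mol: this step lies inside that span. The class's median move, +1.5 kcal/mol, is smaller than the allowance, so it is the allowance that counts; what carries over to a next step computed alike is the barrier at B3LYP-D3(BJ)/def2-SVP plus the class's median, with an allowance of 3.2 kcal/mol, as an estimate of the barrier at ωB97M-V/def2-TZVP: of the steps counted, eight of ten or more bear that out. Left as it stands, this step's 35.3 kcal/mol at B3LYP-D3(BJ)/def2-SVP lies 0.9 kcal/mol from its barrier at ωB97M-V/def2-TZVP; the sum with the median, 36.8 kcal/mol, is 0.6 kcal/mol off, within the allowance. This step belongs to the 50 steps counted.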